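The bonds that have to be made and broken carry their atom labels in the reaction `C[NH:8][C:4](=O)[CH:6]=O>>C[N:8]=[C:4]=O.O=[CH2:6]`. A class means here the same pattern of bonds that form, break or change their order, between the same elements; its members are steps of two public data sets, computed anew. The reactant `C[NH:8][C:4](=O)[CH:6]=O` is a secondary amide with an aldehyde group on its carbonyl carbon. N8 carries a methyl group, H8 and C4. C4 is the amide carbonyl carbon: besides N8 it carries a doubly bonded oxygen and C6. C6 is the aldehyde carbon, with a doubly bonded oxygen and a hydrogen of its own. The two carbonyl groups stand side by side, joined by the C4-C6 bond, and H8 is the one hydrogen on nitrogen. The molecule is an open chain as drawn, and no atom carries a formal charge. Two bonds break: N8-H8 and C4-C6. One bond forms: C6-H8. H8 passes from nitrogen to the carbon that separates from C4, and one molecule becomes two. At the saddle point the reacting atoms N8, H8, C6 and C4 form a ring of four atoms. The methyl group, both oxygens and the original hydrogen on C6 remain on the atoms that carry them in the reactant. N8-C4 rises to a double bond. The fragment holding N8 and C4 is methyl isocyanate `C[N:8]=[C:4]=O`: C4 now bears two double bonds, one to N8 and one to its oxygen. The other fragment is formaldehyde `[CH2:6]=O`, in which C6 bears its oxygen and two hydrogens, one of them the former H8. Geometries from B3LYP-D3(BJ)/def2-SVP; on them electronic energies in the gas phase, barriers from the minimum at the reactant end of the path. Between M06-2X/def2-TZVP and ωB97M-V/def2-TZVP this step's barrier moves by -0.1 kcal/mol: from 91.2 kcal/mol to 91.1 kcal/mol. In its class, 175 steps computed alike, the same change comes to -0.5 kcal/mol in the median and to between -2.0 kcal/mol and +0.7 kcal/mol in eight of ten: this step lies inside that span. Between M06-2X/def2-TZVP and ωB97M-V/def2-TZVP the class's median move is small, -0.5 kcal/mol: on a next step of this class computed alike it is the allowance that counts: 1.5 kcal/mol around the barrier at M06-2X/def2-TZVP with the median added, as in eight of ten or more of these steps. On this step itself 91.2 kcal/mol with the median added gives 90.7 kcal/mol, 0.4 kcal/mol from the 91.1 kcal/mol at ωB97M-V/def2-TZVP: within that allowance; without the median added the miss is 0.1 kcal/mol; this step is one of the 175 steps counted.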